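Start with the ring as drawn in `C[C:2]1=[N:4]N[C:3](=O)[NH:8]C1`: six members, with a methyl group on C2, which is double-bonded to N4. N4 is joined to a second nitrogen carrying a hydrogen, and that nitrogen sits on the carbonyl carbon C3. On the other side of C3 comes N8, also bearing a hydrogen, and a methylene group links N8 back to C2.

The product `C[C:2]1([N:4]2N[C:3]2=O)C[NH:8]1` holds two three-membered rings joined through the bond from C2 to N4. To get there, N8-C2 forms, which closes a small ring of C2, the methylene carbon and N8. C3-N4 forms too, closing a ring of N4, its neighbouring nitrogen and the carbonyl carbon. N8-C3 breaks, so the six-membered ring is gone. C2-N4 drops to a single bond. The four reacting atoms C2, N4, C3 and N8 make up a four-membered ring in the transition state.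

What do the three distances look like at the saddle point? The geometry, obtained at B3LYP-D3(BJ)/def2-SVP in the gas phase, shows N8-C2 at 1.52 Å and C3-N4 at 1.75 Å and N8-C3 at 1.71 Å at the transition state. How far has each bond come by then? By bond order, N8-C2 has come 81% of the way from its reactant to its product Wiberg bond order, while C3-N4 has come 46% of the way from its reactant to its product Wiberg bond order. For the bond to be given up, N8-C3 has come 49% of the way from its reactant to its product Wiberg bond order. And the former double bond? This level gives a Wiberg bond order (IAO basis) of 1.07 for C2-N4.

C3 has to swap one nitrogen for another. Is that swap a single motion? The calculation says that along the path N8-C3 and C3-N4 change together. Which bond carries the motion over the top? In the vibration, C3-N4 makes up 60% of the motion in the imaginary mode, and N8-C3 makes up 31% of the motion in the imaginary mode.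

Does charge build up on N4 as its double bond goes? The calculation starts from an IAO charge of -0.19 e on N4 at the reactant end of the path and arrives at an IAO charge of -0.42 e on N4 at the transition state.

What does it cost to trade one six-membered ring for two three-membered ones? At this level the climb comes out as a barrier of 107.8 kcal/mol in electronic energy above the minimum at the reactant end of the path. Where does the step end? The same level gives a reaction energy of 76.7 kcal/mol in electronic energy. With the geometries unchanged, a better level, ωB97M-V/def2-TZVP, gives this step a barrier of 99.8 kcal/mol and a reaction energy of +69.4 kcal/mol.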